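`[Au+:3]<-1(<-[CH:2]#[C:5]1CN[C:1](=[O:4])[C@H]1[C@H](C(NCc2ccc(C(F)(F)F)cc2)=O)[C@@H]2CC[C@H]1O2)<-[C]1N(C=CN1C(C)C)C(C)C`

I start at the metal. Next to Au3 I find a ring carbon between two nitrogens, and the alkyne carbons C2 and C5. Here is the step: `[Au+:3]<-1(<-[CH:2]#[C:5]1CN[C:1](=[O:4])[C@H]1[C@H](C(NCc2ccc(C(F)(F)F)cc2)=O)[C@@H]2CC[C@H]1O2)<-[C]1N(C=CN1C(C)C)C(C)C>>[Au:3](/[CH:2]=[C:5]1\C[NH+]=[C:1]([O:4]1)[C@H]1[C@H](C(NCc2ccc(C(F)(F)F)cc2)=O)[C@H]2O[C@@H]1CC2)<-[C]1N(C=CN1C(C)C)C(C)C`. An arrow shows a ligand atom that lends electrons to the metal, and neighbouring carbons with arrows are held side-on as one unit. In the starting complex Au3 holds a diisopropyl imidazolylidene carbene. C2 bears one hydrogen. C5 bears a methylene, and I follow that to an amide nitrogen, then to C1, with O4 on it. The step is the attack of an amide oxygen on an alkyne bound to gold. C1 also bonds to an oxygen-bridged bicycle. That bicycle carries a second amide, whose nitrogen holds a benzyl group with a trifluoromethyl on its ring. A neural network potential named OrbMol v2 supplied the energies and coordinates. As drawn, C5-O4 forms while Au3-C5 breaks. I trace the new ring: C5, O4, C1, the nitrogen, the methylene carbon. At the finish, Au3 sits on C2, and C2 sits on C5. The nitrogen now has its hydrogen and a charge, and it bonds to C1. The whole carries one positive charge, and no counterion was included.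

The forecaster saw the structures, the type of step, the method and a remark on the start, and no number. The forecaster took the carbene for a strong donor that left gold a softer acceptor, still able to activate the terminal alkyne. It placed gold nearer C2 and saw the main motion as a slide of Au3 onto C2, with C5, the more positive carbon, open to O4. It judged the amide oxygen a good nucleophile and reasoned that the short tether made the closure easy, at the price of bending the alkyne. It judged the barrier moderate. The forecaster expected a strong gold-vinyl bond and a cyclic iminium ether to make the step clearly downhill, even in the gas phase, where charge separation earned no reward. From a downhill step it reasoned toward an early saddle, with C5-O4 still long and Au3-C5 only moderately stretched.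

Now I turn to the calculation, and I take the new bond first. C5-O4 runs from 2.03 Å at the top to 1.48 Å at the finish. The guess of 2.05 Å for C5-O4 in the transition state was 0.02 Å too long. Next I read the old contact. Au3-C5 measures 2.82 Å at the top, against 2.28 Å at the outset and 3.03 Å at the finish. On Au3-C5 in the transition structure the forecaster gave 2.65 Å, which is 0.17 Å too short. Does gold slide onto C2? Au3-C2 is 2.20 Å at the outset, 2.09 Å at the top and 2.04 Å at the finish. At the top the angle Au3-C2-C5 comes to 112°; it is 78° at the outset and 128° at the finish. What happens inside the alkyne? C2-C5 is 1.25 Å at the top, against 1.22 Å at the outset and 1.31 Å at the finish. And the carbonyl that attacks? At the outset O4-C1 is 1.22 Å, at the top 1.25 Å, at the finish 1.29 Å. I have the geometry in hand. OrbMol v2 approximates ωB97M-V/def2-TZVPD; a small network taught at that level on like steps corrected its electronic energies. I move on to the energies. Numbers mean gas-phase electronic energy, measured from the starting form. The step takes a climb of 13.6 kcal/mol to the saddle point. The barrier rests on one starting conformer. For the barrier the forecast stood at 11.0 kcal/mol, 2.6 kcal/mol too low. Where does the step land? The second minimum sits 2.0 kcal/mol above the first. The guess for end minus start, -13.0 kcal/mol, proved 15.0 kcal/mol too low. I also note a barrier of 11.6 kcal/mol for the way back. The other steps of the cycle were not calculated.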